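`C[C:2](=[O:7])/[C:3](c1cccnc1)=[C:5](/C)[CH3:4]`

Let me read the drawing. C2 carries a methyl group and the carbonyl oxygen O7. C3, right next to it, carries the pyridine ring. C5 sits on the other side of C3 and carries two methyl groups. One of those methyl carbons is C4, and H4 is one of its hydrogens. Here is the step as drawn: `C[C:2](=[O:7])/[C:3](c1cccnc1)=[C:5](/C)[CH3:4]>>C/[C:2]([OH:7])=[C:3](\c1cccnc1)[C:5](C)=[CH2:4]`.

H4 leaves C4 and ends on O7. So H4-C4 breaks and H4-O7 forms. C5-C3 drops to a single bond and C4-C5 rises to a double bond. C2-O7 drops to a single bond and C3-C2 rises to a double bond. That much I can commit to from the drawing alone.

As drawn, from left to right, this step is a [1,5] sigmatropic shift of hydrogen from a methyl group, cis to the carbonyl group, to the oxygen of an enone or enal, giving a dienol.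

What would a forecaster make of this? One would expect a single cyclic transition state with no intermediate, so the path should run in one stage. The forecaster reasoned that the enone would be far more stable than the dienol, so the step should be uphill. The forecaster judged that an uphill step should have a late transition state. It argued that the bond at C4 would have to loosen first, so the breaking of H4-C4 should run ahead of the forming of H4-O7. The forecaster mistakenly assumed that methyl hydrogens would be unactivated, though those on C4 are allylic and γ to the carbonyl group, and it reasoned that the uphill energy would add to the climb. It guessed a figure for the barrier from that.

Now I walk the path. Energies are given in electronic energy at B3LYP-D3(BJ)/def2-SVP in the gas phase and a barrier is counted from the minimum at the reactant end of the path, unless something else is named. The bond orders are of Wiberg's kind, in the IAO basis and the charges are IAO charges.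

For H4 between C4 and O7, 8% into the stretch of the path in which the bonds change, the electronic energy at B3LYP-D3(BJ)/def2-SVP in the gas phase stands at 11.6 kcal/mol above the minimum at the reactant end of the path; H4-O7 is 1.77 Å long (bond order 0.06), H4-C4 is 1.10 Å long (0.86).

Where is the transition state? The transition state lies at 43% of the stretch of the path in which the bonds change. On where it stands in the change of the bonds, the blind forecast that the transition state would be late does not hold: at the transition state the two forming and breaking bonds stand, on average, at 53% of their change in bond order; under 40% counts as early and over 60% as late, so it is central; the per cent of the stretch measures something else, the place on the way.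

Do the two bonds to H4 change together or one after the other? At the transition state, H4-C4 and H4-O7 are about equally far along. Across the stretch, H4-C4 reaches half of its change at 41% of the stretch of the path in which the bonds change, and H4-O7 reaches half of its change at 43% of that stretch. The blind forecast that H4-C4 would change before H4-O7 along the path stays open: the calculation does not settle it. As for the shape of the path, the forecast that the path would run in one stage holds: along the path the bonds change in one stage.

How high is the climb? The calculation finds a barrier that comes to 30.0 kcal/mol above the minimum at the reactant end of the path, in electronic energy at ωB97M-V/def2-TZVP//B3LYP-D3(BJ)/def2-SVP in the gas phase. The path's own energies give a barrier that comes to 26.9 kcal/mol above the minimum at the reactant end of the path, in electronic energy at B3LYP-D3(BJ)/def2-SVP in the gas phase. The blind forecast of 38.0 kcal/mol for the barrier in electronic energy above the minimum at the reactant end of the path at B3LYP-D3(BJ)/def2-SVP in the gas phase was 11.1 kcal/mol too high.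

I go on along the path and return to H4-O7 and H4-C4. Further along, 96% into the stretch of the path in which the bonds change, the electronic energy at B3LYP-D3(BJ)/def2-SVP in the gas phase stands at 14.2 kcal/mol above the minimum at the reactant end of the path; H4-O7 is 0.98 Å long (bond order 0.76), H4-C4 is 1.87 Å long (0.07).

At 96% of that stretch the path is not yet at its end: the energy there lies 4.7 kcal/mol above the minimum at the product end of the path. The calculation gives a reaction energy of 9.5 kcal/mol between the minima at the two ends of the path, in electronic energy at B3LYP-D3(BJ)/def2-SVP in the gas phase.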